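The 2-furyl member: `O=C[C@@H]1[C@@H](c2ccco2)[C@H:1]2[CH:7]=[CH:3][C@@H:8]1[C:6](=O)[O:5]2>>O=[C:6]=[O:5].O=C[C@@H]1[C@@H](c2ccco2)[CH:1]=[CH:7][CH:3]=[CH:8]1`. The ethyl member: `CC[C@H]1[C@H](C=O)[C@@H:8]2[C:6](=O)[O:5][C@H:1]1[CH:7]=[CH:3]2>>O=[C:6]=[O:5].CC[C@H]1[C@H](C=O)[CH:8]=[CH:3][CH:7]=[CH:1]1`. The two reactions shown share their class: either one, taken from left to right as drawn, is a retro-Diels-Alder loss of carbon dioxide from the bicyclic adduct of a 2-pyrone and an alkene.

The same frame stands in the 2-furyl member and the ethyl member: on the left-hand side, a six-membered carbon ring with one ring double bond and a two-atom ester bridge across it; on the right-hand side, carbon dioxide and a six-membered carbon ring with two ring double bonds. In the bridge, the carbonyl carbon C6 is tied to the ring carbon C8, and the ester oxygen O5 to the ring carbon C1. On one path round the ring, C8 is joined to C1 through C3 and C7, and the left-hand double bond lies between C3 and C7.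

The changes are alike in both members. C8-C6 breaks and C1-O5 breaks. O5-C6 rises to a double bond in the carbon dioxide. C8-C3 rises to a double bond, C7-C1 rises to a double bond, and C3-C7 drops to a single bond.

The other path round the ring runs through two further carbons. The one next to C8 bears a formyl group in both members. The one next to C1 bears the group that is changed: a 2-furyl group in the 2-furyl member, an ethyl group in the ethyl member. On both sides of each reaction, that group stands on this carbon next to C1, and its own bonds are untouched.

Two reaction energies within 1.0 kcal/mol of each other are too close to call; otherwise the more negative one is named as the lower; either member's reaction energy is a difference between the separate, relaxed molecules of the two sides: right-hand side less left-hand side; the reaction energies compared are electronic ones, from the single level B3LYP-D3(BJ)/def2-SVP; the same structures, those optimised in the gas phase, are used in both media.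

In the gas phase the reaction energy of the 2-furyl member is -3.8 kcal/mol and that of the ethyl member -3.2 kcal/mol; the two differ by 0.6 kcal/mol: too close to call.

In a conductor-like polarizable continuum model of acetonitrile, -0.6 kcal/mol is computed as the reaction energy of the 2-furyl member, 0.7 kcal/mol as that of the ethyl member: a difference of 1.3 kcal/mol, and the 2-furyl member lies lower.

Run the ethyl member's reaction forwards and the 2-furyl member's backwards, on paper: the energy of that exchange is the ethyl member's reaction energy less the 2-furyl member's.

As the medium changes, the 2-furyl member's reaction energy shifts by +3.2 kcal/mol, the ethyl member's by +3.9 kcal/mol; the difference reads +0.6 kcal/mol in the gas phase and +1.3 kcal/mol in the conductor-like model of acetonitrile and so changes by 0.7 kcal/mol.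

For this class the count runs over 107 pairs, which draw on 109 reactions: the median shift of a reaction energy is 3.6 kcal/mol in size, the median change of a difference 0.5 kcal/mol; eight in ten differences change by 0.9 kcal/mol or less; 50 pairs can be ranked in the gas phase, and in the conductor-like model of acetonitrile the ranking is unchanged in 41, reversed in none and lost, as too close, in 9; the pairs counted for the class include this pair.

Given a further pair from this class, the difference in the conductor-like model of acetonitrile can be put equal to the one in the gas phase, a rule that is off by 0.9 kcal/mol or less eight times out of ten; the lower member stays the lower in 41 of 50 pairs that can be ranked; for a single reaction energy the median shift is 3.6 kcal/mol: at least twice a difference's 0.5 kcal/mol; the counts compare one setting with the other and give no verdict on the continuum model.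

Held against that rule, this pair's difference changes by 0.7 kcal/mol, within the rule's 0.9 kcal/mol; no ranking can be given in the gas phase; in the conductor-like model of acetonitrile the 2-furyl member is the lower.

How often such an estimate holds was counted on some computed cases of the class; for further cases it may hold less often.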